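Let us put the step on the board: `FC(F)(F)/[CH:8]=[CH:7]/[CH:5]=[CH2:2].CCC(=O)[C:9](C)=[CH2:6]>>CCC(=O)[C@@:9]1(C)[CH2:2][CH:5]=[CH:7][C@H:8](C(F)(F)F)[CH2:6]1`. C8 carries the trifluoromethyl group and stands at one end of a chain of four carbons, and the methylene C2 stands at the other end. On the second partner, C9 carries a methyl group and the propanoyl group, and its neighbour C6 is a methylene end. Two bonds form, C2-C9 and C8-C6, and a ring of six atoms closes. C5-C7 rises to a double bond. C2-C5 drops to a single bond, C7-C8 drops to a single bond, and C9-C6 drops to a single bond. The step drawn here, read from left to right, is a Diels-Alder reaction. The saddle point on our board is exo, with the propanoyl carbonyl group s-cis to the reacting C9-C6 double bond.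

How high does it stand? Which number do we mean when we say "the barrier"? And from which zero do we count?

Our convention for the board: energies are given in electronic energy at ωB97M-V/def2-TZVP//B3LYP-D3(BJ)/def2-SVP in the gas phase and a barrier is counted from the separated molecules, unless something else is named. We start with a barrier of 18.9 kcal/mol above the separated molecules, in electronic energy at ωB97M-V/def2-TZVP//B3LYP-D3(BJ)/def2-SVP in the gas phase. Next comes a barrier of 20.5 kcal/mol above the separated molecules, in electronic energy with zero-point energy at ωB97M-V/def2-TZVP//B3LYP-D3(BJ)/def2-SVP in the gas phase. The enthalpy of activation is the difference in heat content between the transition state and the reactants, with their vibrational and thermal energy included. For this step we write down a barrier of 19.7 kcal/mol above the separated molecules, in enthalpy at ωB97M-V/def2-TZVP//B3LYP-D3(BJ)/def2-SVP in the gas phase. The next rung is a barrier of 34.3 kcal/mol above the separated molecules, in free energy (harmonic, 1 atm) at ωB97M-V/def2-TZVP//B3LYP-D3(BJ)/def2-SVP in the gas phase. With the low modes treated after Grimme, the step has a barrier of 35.0 kcal/mol above the separated molecules, in free energy (low modes after Grimme, 1 atm) at ωB97M-V/def2-TZVP//B3LYP-D3(BJ)/def2-SVP in the gas phase. Turning to the other standard state, we reach a barrier of 33.1 kcal/mol above the separated molecules, in free energy (low modes after Grimme, 1 M) at ωB97M-V/def2-TZVP//B3LYP-D3(BJ)/def2-SVP in the gas phase.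

All of these numbers count from the two molecules apart. The partners also form a complex, and that gives us a zero of its own. From this zero the calculation finds a barrier of 20.4 kcal/mol above the complex of the two partners, in electronic energy at ωB97M-V/def2-TZVP//B3LYP-D3(BJ)/def2-SVP in the gas phase. Beside it we write a barrier of 23.0 kcal/mol above the complex of the two partners, in free energy (low modes after Grimme, 1 M) at ωB97M-V/def2-TZVP//B3LYP-D3(BJ)/def2-SVP in the gas phase.

How far apart do the two zeros lie? Counted from the complex of the two partners the barrier in electronic energy at B3LYP-D3(BJ)/def2-SVP in the gas phase is 3.9 kcal/mol higher than counted from the separated molecules. Keep basis-set superposition in mind: with a double-zeta basis, partners that sit close use each other's basis functions, so the complex and the saddle point both come out a few kcal/mol too low relative to the separated molecules.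

Where does the step lead? We note a reaction energy that comes to -41.3 kcal/mol between the minima at the two ends of the path, in electronic energy at B3LYP-D3(BJ)/def2-SVP in the gas phase. The step has a reaction energy that comes to -45.6 kcal/mol between the minima at the two ends of the path, in electronic energy at ωB97M-V/def2-TZVP//B3LYP-D3(BJ)/def2-SVP in the gas phase.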